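`Cl[C@H:10]1[CH2:5][C@H:4]2[CH:1]=[CH:9][C@@H:7]1[CH:11]=[CH:8]2`

C4-C5 and C7-C10 are the two bonds that have to break in `Cl[C@H:10]1[CH2:5][C@H:4]2[CH:1]=[CH:9][C@@H:7]1[CH:11]=[CH:8]2>>Cl[CH:10]=[CH2:5].[cH:4]1[cH:1][cH:9][cH:7][cH:11][cH:8]1`. As drawn, from left to right, this step is a retro-Diels-Alder loss of an alkene from a bicyclooctadiene to an arene. The reactant is a bicyclic molecule with C4 and C7 as its bridgeheads, each carrying one hydrogen. Three two-carbon bridges link these atoms: C1-C9 and C11-C8, each drawn as a double bond, and C5-C10, drawn as a single bond. C10 carries the chlorine and one hydrogen, and C5 carries two hydrogens. On the product side, C5 and C10 make up chloroethene, where C10-C5 rises to a double bond. The six remaining carbons, in the sequence C4, C1, C9, C7, C11, C8, make up the six-membered ring of benzene, where C4-C1, C4-C8, C9-C7 and C7-C11 gain double-bond character. No pair of atoms unbonded in the reactant is joined in the products. The geometries come from B3LYP-D3(BJ)/def2-SVP and stay the same at both levels; the comparison is of electronic energies in the gas phase; reaction energies are differences between the separate, relaxed molecules of the two sides. The reaction energy of this step is -2.5 kcal/mol at M06-2X/def2-TZVP, 0.9 kcal/mol at ωB97M-V/def2-TZVP; that is a shift of +3.4 kcal/mol; the two levels give the reaction energy opposite signs. Over 149 counted steps of this class, the median shift is +3.3 kcal/mol and eight of ten fall between +2.9 kcal/mol and +3.8 kcal/mol; this step, one of those counted, lies inside that span. For a further step of this class, the class's rule gives its reaction energy at ωB97M-V/def2-TZVP as the one at M06-2X/def2-TZVP plus 3.3 kcal/mol; the margin is 0.5 kcal/mol, that span's farthest reach from its median; that margin is on the change of level alone. For this step the rule yields -2.5 kcal/mol plus 3.3 kcal/mol, that is 0.8 kcal/mol; the value computed at ωB97M-V/def2-TZVP is 0.9 kcal/mol; 0.1 kcal/mol apart, inside the margin.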